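`c1c2[c:1]([cH:5]cc1)[n:7]([c:3]([NH:4]C(=O)Nc1ccc(cc1F)F)n2)-[c:6]1[cH:2]ccc[c:10]1[Cl:9]`

Every bond stays in place on both sides of this step, and the start and the end share the same drawing. A student asks: how high is the barrier to turning about N7-C6? Here is the molecule: `c1c2[c:1]([cH:5]cc1)[n:7]([c:3]([NH:4]C(=O)Nc1ccc(cc1F)F)n2)-[c:6]1[cH:2]ccc[c:10]1[Cl:9]`. The moving part is N7-C6, the bond from the azole nitrogen to the chlorophenyl ring. The motion is a rotation about the bond that joins two aromatic rings, by way of the flat form. Next to the axis, C1 belongs to a fused ring, C3 bears a nitrogen substituent, C2 bears a hydrogen and C10 bears a chlorine. OrbMol v2 (a neural network potential) gave coordinates and energies.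

The forecaster looked at the drawing and saw both flanks of the azole occupied, with the urea nitrogen N4 on C3 and the benzo hydrogen H5 pointing back at the aryl group. That crowding, the forecaster reasoned, held the rings far from coplanar at the start, though the chlorine could lean away from the urea side, H2 could tuck towards N4, and a weak attraction between the chlorine and the urea hydrogen might tilt the ring a little further. For the flat form the forecaster chose the passage that pressed the chlorine against H5 and H2 against N4, since the bulky chlorine then met only a ring hydrogen instead of the urea nitrogen. Relief seemed available in several places: the urea could bend away from H2, the wide exterior angles of the azole ring splayed the flanks apart, and the bond N7-C6 could stretch while the rings buckled. Conjugation gained on flattening looked too weak to help much. With both contacts present at once, chlorine among them, the forecaster settled on a moderate barrier.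

Now the calculation, starting with the geometry. In the flat form C3 lines up with C2, and C1 with C10. The twist of one ring against the other reads 13° at the top of the barrier, against about 80° in the starting form and about 65° in the final form. The dihedral angle C3-N7-C6-C10 measures -174° at the top of the barrier. The guess of 72° for the twist at the start was about 8° too narrow. Next, follow the contacts on each flank, with N4 on the urea side and H5 on the benzo side. At the top of the barrier, where C3 meets C2, N4···H2 is down to 2.05 Å. Where C1 passes C10, H5···Cl9 closes to 2.35 Å at the top of the barrier. The bond itself and the angle beside it complete the picture. At the top of the barrier N7-C6 stands at 1.44 Å; it is 1.42 Å in the starting form and 1.42 Å in the final form. The angle N7-C6-C2 reads 118° at the top of the barrier, against 120° in the starting form and 119° in the final form.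

Now to the student's question. Barriers count from the starting minimum, in gas-phase electronic energy. The answer is a climb of 29.2 kcal/mol to the saddle point. The path began from a single initial conformer. The guess for the barrier, 13.0 kcal/mol, turned out 16.2 kcal/mol too low. The potential imitates ωB97M-V/def2-TZVPD. The end lies at 0.5 kcal/mol against the start, which counts as level. The passage with C3 facing C10 was not computed.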